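`C/[N+:1]([CH2-:5])=[CH:7]\[C:3](C)=O.C[C:6](CC#N)=[CH2:8]`

How far does one group on C7 reach into this ring closure, and at which atoms of the transition state does the exchange leave a trace? The acetyl member is drawn as `C/[N+:1]([CH2-:5])=[CH:7]\[C:3](C)=O.C[C:6](CC#N)=[CH2:8]>>C[N:1]1[CH2:5][C@@:6](C)(CC#N)[CH2:8][C@H:7]1[C:3](C)=O`. Its dipole is `[CH2-:5]/[N+:1](C)=[CH:7]/[C:3](C)=O`, and its partner is the alkene `[CH2:8]=[C:6](C)CC#N`, with a methyl group and a cyanomethyl group on C6 and a methylene end, C8. The vinyl member keeps that alkene and carries the vinyl group in place of the acetyl group: its dipole is `C=C/[CH:7]=[N+:1](/[CH2-:5])C`. In both, C5 and C7 are the two carbon ends of the dipole, with N1 as its middle atom. C7-C8 forms and C5-C6 forms, and the ring that closes has five atoms: N1, C5, C6, C8 and C7. The varied group sits directly on C7, an atom that gains a bond, and two bonds away from C5 along the dipole.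

Three things are open. Does the barrier respond to the exchange? Does the bond at C7 respond, or the one at the opposite end of the dipole? And does the charge on the reacting atoms differ between the members?

The setting, unless another is named: electronic energy, ωB97M-V/def2-TZVP//B3LYP-D3(BJ)/def2-SVP, the gas phase, with a barrier measured from the separated molecules. In the calculation, from the vinyl member to the acetyl member the barrier in electronic energy above the separated molecules at ωB97M-V/def2-TZVP//B3LYP-D3(BJ)/def2-SVP in the gas phase goes up by 5.0 kcal/mol, from -0.8 kcal/mol to 4.2 kcal/mol. A second pair of numbers stands beside these, and the reader may set them against the first: the barrier in electronic energy above the separated molecules at B3LYP-D3(BJ)/def2-SVP in the gas phase for the acetyl member, 0.5 kcal/mol, is higher than that for the vinyl member, -3.5 kcal/mol.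

Now the transition states themselves. By bond order is meant the Wiberg bond order in the IAO basis, by charge the IAO charge, at B3LYP-D3(BJ)/def2-SVP. On the question of where each stands along its path, the transition state is early in both members. The varied group stands on C7. The bond to ask about now is C7-C8, and with it the alkene carbons C8 and C6. The two members are about the same in the share of its change in bond order that C7-C8 has made, the charge on C8 and the charge on C6, all at the transition state. The other new bond lies at the opposite end of the dipole. How far has C5-C6 come in each member? Here the calculation finds that the share of its change in bond order that C5-C6 has made at the transition state of the acetyl member, 34%, is larger than that at the transition state of the vinyl member, 28%. As for the balance between the two new bonds, at the transition state of the vinyl member, C5-C6 and C7-C8 are about equally far along.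

Where does each step end? Both products are saturated five-membered rings with N1 bearing a methyl group, and the varied group stays on C7. For the whole step, the reaction energy in electronic energy between the separate, relaxed molecules of the two sides at ωB97M-V/def2-TZVP//B3LYP-D3(BJ)/def2-SVP in the gas phase for the acetyl member, -61.7 kcal/mol, is higher than that for the vinyl member, -71.0 kcal/mol.

The last open point is the charge on the ends of the dipole at the transition state. At C7, which carries the varied group, the charge on C7 at the transition state of the acetyl member, -0.16 e, is more negative than that at the transition state of the vinyl member, -0.09 e. At the other end of the dipole, the charge on C5 at the transition state of the vinyl member, -0.28 e, is more negative than that at the transition state of the acetyl member, -0.21 e. Does the charge on C5 at the transition state go along with the barrier here? In this pair the lower barrier in electronic energy above the separated molecules at ωB97M-V/def2-TZVP//B3LYP-D3(BJ)/def2-SVP in the gas phase goes with the more negative charge on C5 at the transition state.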